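Which bonds go in this step, and what stands on each side of the arrow?

Let us begin with the drawing and with what sits on the reacting atoms: `C[N:9]1[C:7](=[O:6])[C:5](=O)[CH:4]=[C:3]1C(F)F>>C/[N:9]=[C:3](\C(F)F)[CH:4]=[C:5]=O.[C-:7]#[O+:6]`.

As drawn, from left to right, this step is a loss of carbon monoxide from a pyrrole-2,3-dione to an imidoylketene.

Take it patiently, atom by atom. On the left stands one molecule, a five-membered ring of N9, C7, C5, C4 and C3. N9 carries a methyl group and is bonded to C7 and C3. C7 is a carbonyl carbon with O6 as its oxygen, and it is bonded to C5, a second carbonyl carbon. C4 carries one hydrogen and a double bond to C3, and C3 carries the difluoromethyl group. On the right stand two molecules. One is an open chain: the methyl group on N9, then C3 with its difluoromethyl group, then C4 and C5, ending in the oxygen of C5. The other is carbon monoxide, drawn with a triple bond, a formal minus charge on C7 and a formal plus charge on O6. Two bonds break, N9-C7 and C7-C5, and no new bond joins atoms that were apart on the left. N9-C3 rises to a double bond, C4-C3 drops to a single bond, and C5-C4 rises to a double bond. C7-O6 rises to a triple bond.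

Reaction energies are differences between the separate, relaxed molecules of the two sides; the comparison is of electronic energies in the gas phase; only the level of the energy changes: the geometries are those of B3LYP-D3(BJ)/def2-SVP.

From B3LYP/def2-SVP to B3LYP-D3(BJ)/def2-SVP this step's reaction energy goes from 35.8 kcal/mol to 39.7 kcal/mol, a shift of +3.9 kcal/mol.

Among the 226 steps counted for this class, the shift has its median at +3.9 kcal/mol; +3.4 kcal/mol to +4.2 kcal/mol holds eight of ten; this step, one of those counted, lies inside that span.

Given a further step of the class, add 3.9 kcal/mol to its reaction energy at B3LYP/def2-SVP to estimate the one at B3LYP-D3(BJ)/def2-SVP, give or take 0.5 kcal/mol, as far as that span reaches from the median; that margin is on the change of level alone.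

On this step 35.8 kcal/mol plus 3.9 kcal/mol gives 39.7 kcal/mol, which is the value computed at B3LYP-D3(BJ)/def2-SVP to the tenth. This step's reaction energy is better taken from ωB97M-V/def2-TZVP, which on the same geometries gives +29.8 kcal/mol.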